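`C[C:6]1(C)[O:3][CH:1]=[C:8]1c1ccoc1>>C[C:6](C)=[C:8](c1ccoc1)[CH:1]=[O:3]`

`CCC(=O)[C:8]1=[CH:1][O:3][C:6]1(C)C>>CCC(=O)[C:8]([CH:1]=[O:3])=[C:6](C)C`

The two reactions drawn here belong to one class: read from left to right, each is a four-electron ring opening of a 2H-oxete.

What stays the same in both: a four-membered ring of one oxygen and three carbons, with one double bond in the ring. The 3-furyl member and the propanoyl member share the same ring connections: O3 links C1 and C6, C1 carries one hydrogen and is double-bonded to C8, and C6 carries two methyl groups and is singly bonded to C8. The same bond breaks in both, O3-C6, and that opens the ring; no bond forms between atoms that were apart. The rest is rebonding along the chain: O3-C1 rises to a double bond, C8-C6 rises to a double bond, and C1-C8 drops to a single bond. What differs is the one group on C8, attached directly to a reacting ring atom and one atom away from the breaking bond. In the 3-furyl member that group is a furan ring, bonded through a carbon one atom removed from the furan oxygen. In the propanoyl member it is a ketone carbonyl bearing an ethyl group, bonded through the carbonyl carbon. Both products are open-chain aldehydes: C1 is the aldehyde carbon with O3, and C8 carries that aldehyde, the varied group and a double bond to C6, which still has its two methyl groups.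

Every barrier below is an electronic energy in the gas phase; both levels are asked on one set of geometries, optimised at B3LYP-D3(BJ)/def2-SVP; either member's barrier starts from the reactant at its lowest located minimum; gaps of 1.0 kcal/mol or less are left uncalled.

At B3LYP-D3(BJ)/def2-SVP the barrier is 25.1 kcal/mol for the 3-furyl member and 19.7 kcal/mol for the propanoyl member; the gap is 5.4 kcal/mol, and the lower barrier is the propanoyl member's.

The barriers at ωB97M-V/def2-TZVP are 28.6 kcal/mol for the 3-furyl member and 23.5 kcal/mol for the propanoyl member: the two lie 5.1 kcal/mol apart, and the propanoyl member has the lower barrier.

Going from B3LYP-D3(BJ)/def2-SVP to ωB97M-V/def2-TZVP, the barrier of the 3-furyl member moves by +3.5 kcal/mol, that of the propanoyl member by +3.8 kcal/mol; the propanoyl member's barrier less the 3-furyl member's makes a gap of -5.4 kcal/mol before the change and of -5.1 kcal/mol after, a move of 0.3 kcal/mol.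

Taking the counted pairs of the class together, 368 pairs of 264 reactions, 3.5 kcal/mol is the median size of a barrier's move and 0.3 kcal/mol that of a gap's; eight of ten gaps move by 1.5 kcal/mol or less; counted over the 296 pairs whose gap is called at B3LYP-D3(BJ)/def2-SVP: the same order at ωB97M-V/def2-TZVP in 279, the other order in none, too close to call in 17; this pair is one of those counted.

Where a further pair of the class comes in, the gap at ωB97M-V/def2-TZVP is estimated as the gap at B3LYP-D3(BJ)/def2-SVP, plus or minus 1.5 kcal/mol in eight cases of ten; the barriers themselves move at least twice as far: 3.5 kcal/mol in the median against 0.3 kcal/mol; these numbers are on the change of level alone, not on how true either level is.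

With 0.3 kcal/mol, the move of this pair's gap lies within the 1.5 kcal/mol that eight of ten keep; and the order stands: the lower barrier is the propanoyl member's at B3LYP-D3(BJ)/def2-SVP and at ωB97M-V/def2-TZVP.

How often such an estimate holds was counted on some computed cases of the class; for further cases it may hold less often.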